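One bond has to be made and one has to be broken in `CC[S:5][O:2][CH2:3][C:8]#[C:9]C(OC)OC>>CC[S@@:5](=[O:2])[C:9](C(OC)OC)=[C:8]=[CH2:3]`: C9-S5 forms and C3-O2 breaks. The step drawn here, read from left to right, is a [2,3]-sigmatropic rearrangement of a propargylic sulfenate to an allenyl sulfoxide. The reactant is an open chain with no ring. Its S5 is divalent, bound to an ethyl group and to O2. O2 is bound in turn to C3, a methylene carbon, and C3 is attached to C8, one of the two alkyne carbons. The other alkyne carbon, C9, carries a dimethoxymethyl group. Along the chain the five reacting atoms stand in the order S5, O2, C3, C8, C9, with S5 and C9 at its two ends. The product is a sulfoxide and an allene in one molecule. Its S5 bears the ethyl group, the doubly bonded O2 and C9, and the drawing fixes the configuration at this sulfur. C9 carries the dimethoxymethyl group and is doubly bonded to C8. C8-C3 rises to a double bond, and C3 is a terminal methylene group. O2-S5 rises to a double bond as well, and C9-C8 is drawn triple in the reactant and double in the product. Reactant and product are neutral isomers. All energies are electronic energies in the gas phase; a reaction energy is the difference between the reactant and the product, each at its lowest located minimum; both levels are run on one set of geometries, from B3LYP-D3(BJ)/def2-SVP. At B3LYP-D3(BJ)/def2-SVP this step's reaction energy is 3.7 kcal/mol; at ωB97M-V/def2-TZVP it is -4.3 kcal/mol, a shift of -8.0 kcal/mol; the reaction energy's sign turns between the two levels. For this class (138 counted steps), the shift has its median at -7.8 kcal/mol; -9.1 kcal/mol to -6.7 kcal/mol holds eight of ten; this step, not one of those counted, lies inside that span. Given a further step of the class, take 7.8 kcal/mol off the value at B3LYP-D3(BJ)/def2-SVP, and the result estimates that step's reaction energy at ωB97M-V/def2-TZVP, with a margin of 1.3 kcal/mol, as far as that span reaches from the median; that margin is on the change of level alone. Worked on this step, 3.7 kcal/mol less 7.8 kcal/mol makes -4.1 kcal/mol; the calculation at ωB97M-V/def2-TZVP has -4.3 kcal/mol, a gap of 0.2 kcal/mol, inside the margin; taken over unchanged, the value at B3LYP-D3(BJ)/def2-SVP would lie 8.0 kcal/mol from the one at ωB97M-V/def2-TZVP.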